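For the step `C[C:3]1=[CH:1][C:8](=O)[C@:7]1(C)c1ccoc1>>C/[C:3]([CH:1]=[C:8]=O)=[C:7](\C)c1ccoc1`, which bonds change between which atoms, and what margin belongs on the correction of the barrier for a further reaction of its class?

On C8 sits the carbonyl oxygen, and C8 has two ring neighbours. C1 carries one hydrogen. C7 carries a methyl group and a furan ring, which is joined to C7 through a ring carbon one atom removed from the furan oxygen. C3 carries the second methyl group and shares the ring's one double bond with C1. The reactant, `C[C:3]1=[CH:1][C:8](=O)[C@:7]1(C)c1ccoc1`, is therefore a four-membered ring of C1, C3, C7 and C8, with a stereocentre at C7, the ring atom that has four single bonds.

The step drawn here, read from left to right, is an electrocyclic ring opening of a cyclobutenone to a vinylketene.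

One molecule enters and one leaves, so reactant and product are isomers, and neither carries a formal charge. Four bonds change, each between two atoms of the ring. C8-C7 breaks, and this is the one bond lost outright; with it the ring is gone. C8-C1 rises to a double bond. C3-C7 rises to a double bond. C1-C3 drops to a single bond. The carbon-oxygen double bond, both methyl groups, the bond from C7 to the furan ring and the furan ring itself stay as drawn.

The product, `C/[C:3]([CH:1]=[C:8]=O)=[C:7](\C)c1ccoc1`, is an open chain. C8 now bears two double bonds, one to the oxygen and one to C1, and C7 has lost its stereocentre. As drawn, the two methyl groups stand on the same side of the new double bond between C3 and C7.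

Both barriers count from the minimum at the reactant end of the path, at B3LYP-D3(BJ)/def2-SVP in the gas phase, with geometries and harmonic frequencies of that level; in this class one molecule passes through the saddle point. Zero-point energy is what a molecule's vibrations keep at absolute zero; a barrier takes in its change from starting point to saddle point. The barrier goes from 27.3 kcal/mol in electronic energy to 25.2 kcal/mol with zero-point energy: by -2.1 kcal/mol. In the 96 reactions counted for this class the median correction is -1.6 kcal/mol, four in five from -1.8 kcal/mol to -1.4 kcal/mol. What to try on a further reaction of the class: take off 1.6 kcal/mol, allow a margin of 0.2 kcal/mol; at least four cases in five stayed inside that. For this reaction the median correction gives 25.7 kcal/mol, the computed barrier 25.2 kcal/mol: a gap of 0.5 kcal/mol, outside the margin.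

How often such an estimate holds was counted on some computed cases of the class; for further cases it may hold less often.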